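On seeing `N[C:2]1=[C:3](O)C[C:6](=O)[C:5]1=O` beside `N[C:2](=[C:5]=O)[C@:3]1(O)C[C:6]1=O`, the forecaster thought of a ring contraction. The drawn structures show what has to happen. The reactant is a ring of five carbon atoms, with an amino group on C2, a hydroxyl group on C3 and ketone oxygens on C5 and C6. In the product C6 sits in a ring of three carbon atoms, and C5 stands outside it as the middle atom of a cumulated unit that ends in oxygen. The labelled reaction is `N[C:2]1=[C:3](O)C[C:6](=O)[C:5]1=O>>N[C:2](=[C:5]=O)[C@:3]1(O)C[C:6]1=O`. C6-C3 forms and C5-C6 breaks.

What would the product cost? The forecaster reasoned that a three-membered ring carrying a carbonyl and an amino-substituted ketene should both lie well above the conjugated, enolized starting ring. It thought that the amino nitrogen could push electron density toward C5 and that the hydroxyl oxygen could help C3 accept C6. It judged that this help would fall short of offsetting the price of the small ring.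

Where on the path would the saddle point then lie? The forecaster argued that a product so much higher in energy should pull the transition state toward itself. It expected the breaking bond to be well stretched there and the forming bond to be nearly complete. The transition state would therefore be late.

How high would the barrier be? The forecaster reasoned that the barrier should exceed the energy of building the small ring and the ketene. It thought that an acyl shift in one motion across a former double bond would be intrinsically difficult, and that this should add to the height.

Now the geometry of the optimised saddle point, where the reacting atoms C2, C3, C5 and C6 form a ring of four. The forming bond comes out as C6-C3 measuring 1.73 Å at the transition state, against C6-C3 measuring 1.49 Å at the product end of the path. On this distance, the blind forecast of 1.90 Å for C6-C3 at the transition state is 0.17 Å longer than the calculated value.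

The breaking bond is the next to ask about. The calculation starts from C5-C6 measuring 1.56 Å at the reactant end of the path and arrives at C5-C6 measuring 2.16 Å at the transition state. The forecast of 2.10 Å for C5-C6 is 0.06 Å shorter than the calculated value and counts as a hit.

How is the motion over the saddle point shared between these two bonds? The structure has a single imaginary frequency of 533i cm-1. Within that mode, C5-C6 makes up 69% of the stretching of the two forming and breaking bonds in the imaginary mode, and C6-C3 makes up 31% of the stretching of the two forming and breaking bonds in the imaginary mode.

How far have the bonds come? A convention is needed here: bond orders are Wiberg bond orders in the IAO basis and charges are IAO charges, at B3LYP-D3(BJ)/def2-SVP. By that count the saddle point shows C6-C3 with a bond order of 0.58 at the transition state and C5-C6 with a bond order of 0.26. The two bonds that only change their order stand as C5-C2 with a bond order of 1.39 and C3-C2 with a bond order of 1.10. Expressed as progress, C6-C3 has made 63% of its change in bond order, and C5-C6 has made 71% of its change in bond order. The computed path also yields a synchronicity of 0.94 at the transition state, and along the path the bonds change in one stage. On average the two forming and breaking bonds stand at 67% of their change in bond order at the transition state. As to the position of the saddle point, the blind forecast that the transition state would be late holds: the saddle point is late.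

Do the charges on the reacting carbons shift on the way? C6 carries 0.33 e on C6 at the reactant end of the path and 0.29 e on C6 at the transition state. For C5 the values are 0.27 e on C5 at the reactant end of the path and 0.30 e on C5 at the transition state. C3 has 0.27 e on C3 at the reactant end of the path and 0.20 e on C3 at the transition state.

The energies remain. Their convention is this: unless something else is named, an energy here is an electronic energy at ωB97M-V/def2-TZVP on geometries from B3LYP-D3(BJ)/def2-SVP in the gas phase, and a barrier is counted from the minimum at the reactant end of the path. Between the two ends the calculation finds a 61.9 kcal/mol reaction energy in electronic energy between the minima at the two ends of the path at ωB97M-V/def2-TZVP//B3LYP-D3(BJ)/def2-SVP in the gas phase.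

What, finally, is the height of the saddle point? The answer is a barrier in electronic energy above the minimum at the reactant end of the path at ωB97M-V/def2-TZVP//B3LYP-D3(BJ)/def2-SVP in the gas phase that comes to 84.0 kcal/mol. Set against that number, the blind forecast of 52.0 kcal/mol for the barrier in electronic energy above the minimum at the reactant end of the path at ωB97M-V/def2-TZVP//B3LYP-D3(BJ)/def2-SVP in the gas phase lies 32.0 kcal/mol under the calculated value.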